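Look first at the ring you start from, `C[n:2]1c[cH:3][c:6](N)[cH:1]1`. It is a five-membered ring. N2 carries a methyl group, C6 carries an amino group, and C6 stands between C1 and C3. C3 holds the hydrogen H3; C1 is the ring carbon that joins C6 to N2.

Now read the product, `C[N:2]1C=[C-:3][C@H:6](N)[CH+:1]1`. Where has H3 gone? It sits on C6, the carbon with the amino group. So C3-H3 breaks and C6-H3 forms, a shift of one hydrogen from a ring carbon to its neighbour. What is left behind? C3 is drawn with a negative formal charge and C1 with a positive one, and C6 now has four single bonds, to C1, C3, the former H3 and the amino nitrogen.

You now have the step, and the questions are about its energy. How high is the saddle point for this hydrogen shift? And how far does that number depend on the level at which you ask for it? Before any figure, fix the convention: energies are given in electronic energy at B3LYP-D3(BJ)/def2-SVP in the gas phase, unless something else is named, and a barrier is counted from the minimum at the reactant end of the path. The saddle point and the minima on both sides were optimised at that level, and each other level is a single point on those geometries.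

Take the shifts before the barriers, and begin with the level that keeps the basis set of the optimisation. In the calculation, going from B3LYP-D3(BJ)/def2-SVP to B3LYP/def2-SVP//B3LYP-D3(BJ)/def2-SVP, in electronic energy in the gas phase, moves the barrier, counted from the minimum at the reactant end of the path, by 0.1 kcal/mol, which counts as about the same. What about the next level in line? Here going from B3LYP-D3(BJ)/def2-SVP to M06-2X/def2-TZVP//B3LYP-D3(BJ)/def2-SVP, in electronic energy in the gas phase, lowers the barrier, counted from the minimum at the reactant end of the path, by 2.4 kcal/mol. And for the remaining level, going from B3LYP-D3(BJ)/def2-SVP to ωB97M-V/def2-TZVP//B3LYP-D3(BJ)/def2-SVP, in electronic energy in the gas phase, lowers the barrier, counted from the minimum at the reactant end of the path, by 3.7 kcal/mol.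

Now the barriers themselves, in the same order. For this hydrogen shift, with the saddle point and the minima on both sides kept as optimised at B3LYP-D3(BJ)/def2-SVP, the barrier in electronic energy above the minimum at the reactant end of the path in the gas phase comes to 84.8 kcal/mol at B3LYP-D3(BJ)/def2-SVP, 84.8 kcal/mol at B3LYP/def2-SVP, 82.4 kcal/mol at M06-2X/def2-TZVP and 81.0 kcal/mol at ωB97M-V/def2-TZVP.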